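The reactant `C[S@:9](=[O:1])[C:6]1(C(=O)C(F)(F)F)CCC[CH2:4]1` carries two groups on C6, a ring carbon of a cyclopentane: the trifluoroacetyl group and the sulfinyl group, whose sulfur S9 also bears a methyl group and the oxygen O1. C4 is the ring neighbour of C6 and bears H4. The reaction as drawn is `C[S@:9](=[O:1])[C:6]1(C(=O)C(F)(F)F)CCC[CH2:4]1>>C[S:9][OH:1].O=C(C(F)(F)F)[C:6]1=[CH:4]CCC1`.

As drawn, from left to right, this step is a sulfoxide syn elimination.

In the drawing, H4-O1 forms while H4-C4 and C6-S9 break; C4-C6 rises to a double bond and S9-O1 drops to a single bond. At the transition state the reacting atoms form a ring of five atoms, and the carbonyl of the trifluoroacetyl group is s-cis to the forming C4-C6 double bond.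

The forecaster reasoned that the trifluoroacetyl group on the fully substituted C6 would weaken C6-S9. It thought that conjugation of the new double bond with the ketone would develop along the path. The cyclopentane should place H4 syn to O1 with little twisting. The forecaster concluded that the barrier should lie somewhat below that of an unactivated sulfoxide. The forecaster judged that the products would lie above the reactant in electronic energy, and it reasoned that conjugation would narrow that gap without reversing it.

Unless the sentence names something else, read every energy as electronic energy at ωB97M-V/def2-TZVP on geometries from B3LYP-D3(BJ)/def2-SVP in the gas phase and every barrier as measured from the reactant at its lowest located minimum. The calculation places the saddle point at a barrier of 26.5 kcal/mol at ωB97M-V/def2-TZVP//B3LYP-D3(BJ)/def2-SVP in the gas phase, in electronic energy, above the reactant at its lowest located minimum. The blind forecast of 26.5 kcal/mol for the barrier in electronic energy above the reactant at its lowest located minimum at ωB97M-V/def2-TZVP//B3LYP-D3(BJ)/def2-SVP in the gas phase came out exactly right, which counts as a hit.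

How does that height read in other kinds of energy? The first correction brings a barrier of 22.9 kcal/mol at ωB97M-V/def2-TZVP//B3LYP-D3(BJ)/def2-SVP in the gas phase, in electronic energy with zero-point energy, above the reactant at its lowest located minimum. The thermal terms then give a barrier of 22.7 kcal/mol at ωB97M-V/def2-TZVP//B3LYP-D3(BJ)/def2-SVP in the gas phase, in enthalpy, above the reactant at its lowest located minimum. The next kind of energy yields a barrier of 23.2 kcal/mol at ωB97M-V/def2-TZVP//B3LYP-D3(BJ)/def2-SVP in the gas phase, in free energy (harmonic, 1 atm), above the reactant at its lowest located minimum. A separate treatment of the soft vibrations leaves a barrier of 22.9 kcal/mol at ωB97M-V/def2-TZVP//B3LYP-D3(BJ)/def2-SVP in the gas phase, in free energy (low modes after Grimme, 1 atm), above the reactant at its lowest located minimum.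

The standard state of a free energy for dissolved species fixes the reference concentration at which each species is counted. Referred to that concentration, the calculation arrives at a barrier of 23.2 kcal/mol at ωB97M-V/def2-TZVP//B3LYP-D3(BJ)/def2-SVP in the gas phase, in free energy (harmonic, 1 M), above the reactant at its lowest located minimum. The counterpart for the soft vibrations is a barrier of 22.9 kcal/mol at ωB97M-V/def2-TZVP//B3LYP-D3(BJ)/def2-SVP in the gas phase, in free energy (low modes after Grimme, 1 M), above the reactant at its lowest located minimum.

From where is the climb counted? The other starting point here is the end of the path itself, which yields a barrier of 26.5 kcal/mol at ωB97M-V/def2-TZVP//B3LYP-D3(BJ)/def2-SVP in the gas phase, in electronic energy, above the minimum at the reactant end of the path.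

The step leads on to its products. The step has a reaction energy of 4.6 kcal/mol at ωB97M-V/def2-TZVP//B3LYP-D3(BJ)/def2-SVP in the gas phase, in electronic energy, between the minima at the two ends of the path. Another calculation finds a reaction energy of -3.9 kcal/mol at B3LYP-D3(BJ)/def2-SVP in the gas phase, in electronic energy, between the minima at the two ends of the path. The products show a reaction energy of 10.9 kcal/mol at ωB97M-V/def2-TZVP//B3LYP-D3(BJ)/def2-SVP in the gas phase, in electronic energy, between the separate, relaxed molecules of the two sides. The blind forecast of 5.0 kcal/mol for the reaction energy in electronic energy between the separate, relaxed molecules of the two sides at ωB97M-V/def2-TZVP//B3LYP-D3(BJ)/def2-SVP in the gas phase came out 5.9 kcal/mol too low.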